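What bonds change in the step `Fc1c(F)c(F)c(/[CH:6]=[CH:2]/[CH2:4][SiH3:7])c(F)c1F>>Fc1c(F)c(F)c([C@H:6]([CH:2]=[CH2:4])[SiH3:7])c(F)c1F`, and what barrier does it have?

As drawn, from left to right, this step is a 1,3-silyl shift of an allylsilane.

One bond has to be made: Si7-C6 forms. One bond has to be broken: Si7-C4 breaks. In the same step, C4-C2 rises to a double bond and C2-C6 drops to a single bond.

The reactant is a benzene ring with five fluorine atoms and one side chain of three carbons. C6 is the chain carbon bonded to the ring. It bears one hydrogen and is joined by a double bond to C2, which also bears one hydrogen. That double bond is drawn trans, with the ring on C6 and C4 on C2 on opposite sides. C4 is a methylene carbon, bonded to C2 and to Si7. Si7 is the silicon of a silyl group and bears three hydrogens. Si7 and C6 stand at the two ends of the atom chain Si7, C4, C2, C6. Two fluorine atoms stand on the ring carbons flanking the one bonded to C6, and the other three fill the remaining ring positions.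

The silyl group is the one group that changes its carbon partner. Every hydrogen stays on the atom that bears it in the reactant, and the fluorinated ring stays on C6.

In the product, the new Si7-C6 bond makes C6 a stereocentre, drawn in one configuration, with four different groups: hydrogen, the fluorinated ring, the silyl group and C2. C2 and C4 now form a vinyl group, with C4 as its methylene end.

Barriers from the reactant at its lowest located minimum, in electronic energy, in the gas phase, on geometries optimised at B3LYP-D3(BJ)/def2-SVP.

This step's barrier reads 46.4 kcal/mol at B3LYP-D3(BJ)/def2-SVP and 45.6 kcal/mol at B3LYP-D3(BJ)/def2-TZVP, a move by -0.8 kcal/mol.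

That move has a median of -1.3 kcal/mol in its class (138 steps computed alike) and runs from -1.6 kcal/mol to -0.9 kcal/mol in eight of ten: this step lies over the upper end of that span.

The barrier at B3LYP-D3(BJ)/def2-SVP with the class's median added came within 0.4 kcal/mol of the barrier at B3LYP-D3(BJ)/def2-TZVP in eight of ten or more of these steps: allow for as much on a next step of the class.

For this step the sum is 45.1 kcal/mol and the barrier at B3LYP-D3(BJ)/def2-TZVP 45.6 kcal/mol: 0.5 kcal/mol apart, outside the allowance; with nothing added the two barriers lie 0.8 kcal/mol apart; this step is itself among the 138 steps counted.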